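Read the structures as drawn in `O=[N+]([O-])/[CH:2]=[CH:6]/[CH:1]=[CH2:4].C[C:7](C)=[CH:3]C=O>>C[C:7]1(C)[CH2:4][CH:1]=[CH:6][C@H:2]([N+](=O)[O-])[C@H:3]1C=O`: a nitro group sits on C2, a formyl group sits on C3, two methyl groups sit on C7, and C4 is a methylene end.

As drawn, from left to right, this step is a Diels-Alder reaction.

Which bonds change? The new bonds C4-C7 and C2-C3 form and close a six-membered ring. C1-C6 rises to a double bond, while C1-C4, C2-C6 and C3-C7 drop to single bonds. The transition state is exo, with the formyl group s-cis to the reacting C3-C7 double bond.

What do these groups promise for the climb? The forecaster reasoned that the nitro group on C2 and the formyl group on C3 would leave both partners poor in electrons. It reasoned that the usual matching of the partners would be largely absent. It thought that the two methyl groups on C7 would restore only part of the polarization. The forecaster expected the quaternary centre at C7 to burden the forming C4-C7 bond. The forecaster judged that these features would push the barrier up.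

And what should the step release? The forecaster reasoned that turning two pi bonds into two sigma bonds would release energy. It argued that the lost conjugation of both partners would give some of that back. It thought that a quaternary carbon beside two substituted stereocentres would give back a further share. The forecaster concluded that the release would be curbed.

How high is the barrier? The setting, unless another is named: electronic energy, ωB97M-V/def2-TZVP//B3LYP-D3(BJ)/def2-SVP, the gas phase, with a barrier measured from the separated molecules. The calculation puts the saddle point at a barrier of 21.2 kcal/mol at ωB97M-V/def2-TZVP//B3LYP-D3(BJ)/def2-SVP in the gas phase, in electronic energy, above the separated molecules. The blind forecast of 27.0 kcal/mol for the barrier in electronic energy above the separated molecules at ωB97M-V/def2-TZVP//B3LYP-D3(BJ)/def2-SVP in the gas phase turned out 5.8 kcal/mol too high.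

From where is that barrier counted? Taken from the minimum at the reactant end, the same saddle point shows a barrier of 26.4 kcal/mol at ωB97M-V/def2-TZVP//B3LYP-D3(BJ)/def2-SVP in the gas phase, in electronic energy, above the complex of the two partners. Counted from the complex of the two partners the barrier in electronic energy at B3LYP-D3(BJ)/def2-SVP in the gas phase is 8.0 kcal/mol higher than counted from the separated molecules. Keep basis-set superposition in mind: with a double-zeta basis, partners that sit close use each other's basis functions, so the complex and the saddle point both come out a few kcal/mol too low relative to the separated molecules.

What do other functionals and basis sets make of these same structures? Keeping the structures of the saddle point and of the minima on both sides as B3LYP-D3(BJ)/def2-SVP gave them, the barrier in electronic energy above the separated molecules in the gas phase is 15.1 kcal/mol at B3LYP-D3(BJ)/def2-SVP, 14.8 kcal/mol at B3LYP-D3(BJ)/6-31G(d), 17.5 kcal/mol at M06-2X/6-311+G(d,p), 20.8 kcal/mol at ωB97X-D/6-311+G(d,p) and 21.2 kcal/mol at ωB97M-V/def2-TZVP. Each of them can then be set beside the method that supplied the geometries. Set against B3LYP-D3(BJ)/def2-SVP, B3LYP-D3(BJ)/6-31G(d)//B3LYP-D3(BJ)/def2-SVP moves the barrier, counted from the separated molecules, by 0.3 kcal/mol: the two values count as about the same; both barriers are in electronic energy in the gas phase. Next, set against B3LYP-D3(BJ)/def2-SVP, M06-2X/6-311+G(d,p)//B3LYP-D3(BJ)/def2-SVP raises the barrier, counted from the separated molecules, by 2.4 kcal/mol; both barriers are in electronic energy in the gas phase. In the same way, set against B3LYP-D3(BJ)/def2-SVP, ωB97X-D/6-311+G(d,p)//B3LYP-D3(BJ)/def2-SVP raises the barrier, counted from the separated molecules, by 5.7 kcal/mol; both barriers are in electronic energy in the gas phase.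

Where does the step lead? The path ends with a -37.6 kcal/mol reaction energy at ωB97M-V/def2-TZVP//B3LYP-D3(BJ)/def2-SVP in the gas phase, in electronic energy, between the minima at the two ends of the path. The same path shows a -30.7 kcal/mol reaction energy at B3LYP-D3(BJ)/def2-SVP in the gas phase, in electronic energy, between the minima at the two ends of the path. The separate molecules give a -44.0 kcal/mol reaction energy at ωB97M-V/def2-TZVP//B3LYP-D3(BJ)/def2-SVP in the gas phase, in electronic energy, between the separate, relaxed molecules of the two sides. The blind forecast of -31.0 kcal/mol for the reaction energy in electronic energy between the separate, relaxed molecules of the two sides at ωB97M-V/def2-TZVP//B3LYP-D3(BJ)/def2-SVP in the gas phase turned out 13.0 kcal/mol too high.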